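`CC(C)=[CH:4][CH2:2][C:3](N)=[O:5]`

Three carbon atoms and one oxygen atom react in this molecule, and each carries its own groups as drawn. C3 is the carbonyl carbon of a primary amide: it bears the amino group and is doubly bonded to O5. C2 is a methylene carbon, bonded to C3 on one side and to C4 on the other. C4 is a vinylic carbon with one hydrogen, doubly bonded to a carbon that carries two methyl groups. The reaction, with these labels, is `CC(C)=[CH:4][CH2:2][C:3](N)=[O:5]>>CC(C)=[CH:4][O:5][C:3](N)=[CH2:2]`. This step is classed by the bonds that change in it: a carbon-oxygen bond forms, a carbon-carbon bond breaks, a carbon-carbon single bond becomes a double bond and a carbon-oxygen double bond becomes a single bond; the other members are steps that start from one molecule, taken from two public data sets and computed anew, that share this pattern. Membership goes by the changing bonds and by which of them share an atom, not by what else the molecule bears; the largest member has 10 non-hydrogen atoms. The reactant, `CC(C)=[CH:4][CH2:2][C:3](N)=[O:5]`, is an open-chain unsaturated amide; the product, `[CH2:2]=[C:3](N)[O:5][CH:4]=C(C)C`, is an open-chain isomer with an oxygen atom in its chain. The C4-C2 bond breaks and the C4-O5 bond forms. C3-O5 drops to a single bond and C3-C2 rises to a double bond. At the saddle point the reacting atoms C4, C2, C3 and O5 form a ring of four atoms. The product holds O5 as an ether oxygen linking C3 and C4; C3 bears the amino group, O5 and a double bond to C2, which is now a terminal methylene end, and C4 bears O5 in place of C2. The two barriers are taken from the minimum at the reactant end of the path; one level serves throughout, B3LYP-D3(BJ)/def2-SVP in the gas phase, for geometries and harmonic frequencies too; in this class one molecule passes through the saddle point. Zero-point energy is what a molecule's vibrations keep at absolute zero; a barrier takes in its change from starting point to saddle point. This step's barrier: 86.2 kcal/mol in electronic energy, 83.8 kcal/mol with zero-point energy; the correction is -2.4 kcal/mol. 244 steps of the class are counted: their median correction is -2.4 kcal/mol, and four of five run from -3.3 kcal/mol to -1.3 kcal/mol; this step's correction lies inside that range. An estimate for a further step of the class: its electronic barrier with 2.4 kcal/mol taken off, give or take 1.1 kcal/mol; at least four counted steps in five bear that out. Checked on this step itself: 83.8 kcal/mol from the rule, 83.8 kcal/mol from the calculation, a distance of 0.0 kcal/mol, inside the margin.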